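Start with the reaction as drawn, `C[C:6]#[CH:8].CC[S:5][OH:1]>>CC[S@:5]([C:6](C)=[CH2:8])=[O:1]`, and read off which groups sit on the reacting atoms. As drawn, from left to right, this step is a syn addition of a sulfenic acid to an alkyne over five centres, giving the vinyl sulfoxide. What does the alkyne carry? In `[CH:8]#[C:6]C`, C6 bears a methyl group, C8 bears a hydrogen, and C8-C6 is a triple bond. And the sulfenic acid? In `CC[S:5][OH:1]`, S5 bears an ethyl group and O1, and O1 bears H1. Which bonds change? Two bonds form and one breaks: C6-S5 forms, C8-H1 forms, and O1-H1 breaks. What is new in the product, `[CH2:8]=[C:6](C)[S@:5](=[O:1])CC`? S5 now bears C6 and is double-bonded to O1, C8 is a methylene end, and C8-C6 is a double bond. Both barriers count from the separated molecules, at B3LYP-D3(BJ)/def2-SVP in the gas phase, with geometries and harmonic frequencies of that level; in this class two molecules meet at the saddle point. Vibrations keep half a quantum each even at absolute zero: the zero-point energy; its change on the way to the saddle point goes into the barrier. This step's barrier: 8.1 kcal/mol in electronic energy, 6.7 kcal/mol with zero-point energy; the correction is -1.4 kcal/mol. Counted over 338 of the class's steps, the correction has a median of -1.3 kcal/mol; the middle four fifths reach from -1.6 kcal/mol to -0.7 kcal/mol; the step told here lies inside that range. With only the electronic barrier of a further step in hand: take off 1.3 kcal/mol, keep 0.6 kcal/mol as margin; at least four of five counted steps lay inside. For this step the median correction gives 6.8 kcal/mol, the computed barrier 6.7 kcal/mol: a gap of 0.1 kcal/mol, inside the margin.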